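`CO[B:5](OC)[CH2:8][C:7](c1cccc(Cl)c1)=[O:3]`

Which groups sit on the reacting atoms? Boron B5 carries two methoxy groups, each bound through its oxygen, and its third bond goes to the methylene carbon C8. C8 bears two hydrogens and a bond to the carbonyl carbon C7. C7 holds the carbonyl oxygen O3 by a double bond and also carries an aryl ring, a phenyl ring with a chlorine meta to C7.

What is the step? It is drawn as `CO[B:5](OC)[CH2:8][C:7](c1cccc(Cl)c1)=[O:3]>>CO[B:5](OC)[O:3][C:7](c1cccc(Cl)c1)=[CH2:8]`. The step drawn here, read from left to right, is a 1,3-shift of boron from carbon to oxygen in an alpha-boryl ketone.

Which atoms make up the reacting unit? Four of them, joined in a chain in the reactant: B5, C8, C7 and O3, in that order, with boron at one end and oxygen at the other. B5 and O3 share no bond in this molecule. Reactant and product are neutral isomers with no formal charges, and a single molecule stands on each side of the arrow. The two methoxy groups and the aryl ring take no part in the bond changes.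

Which bonds change? One bond forms and one breaks: B5-O3 forms and B5-C8 breaks. Two further bonds change their order: C8-C7 rises to a double bond and C7-O3 drops to a single bond.

What is new in the product? Boron now bears three oxygens and no carbon, which makes the molecule a borate ester of an enol. O3 links B5 to C7, and C8 has become a methylene end, doubly bonded to C7, which still bears the aryl ring.

Gas phase, electronic energies, barriers from the reactant at its lowest located minimum; the geometries come from B3LYP-D3(BJ)/def2-SVP.

29.2 kcal/mol at B3LYP-D3(BJ)/def2-SVP, 26.9 kcal/mol at ωB97M-V/def2-TZVP: this step's barrier moves by -2.3 kcal/mol between the two.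

The class's own record, 50 steps computed alike: a median move of -1.9 kcal/mol, eight of ten from -2.9 kcal/mol to -0.8 kcal/mol: this step lies inside that span.

The barrier at B3LYP-D3(BJ)/def2-SVP with the class's median added came within 1.1 kcal/mol of the barrier at ωB97M-V/def2-TZVP in eight of ten or more of these steps: allow for as much on a next step of the class.

For this step too the sum came within the allowance: 27.3 kcal/mol, 0.4 kcal/mol from its barrier at ωB97M-V/def2-TZVP; without the median added the miss is 2.3 kcal/mol; this step is itself among the 50 steps counted.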